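Question: in the rearrangement `C[CH:6]([C:2]#N)[CH:8]=[C:1]=O>>C/[CH:6]=[CH:8]\[C:1](=O)[C:2]#N`, which bonds change, what does the transition state look like, and how high is the barrier?

The answer begins with the groups on the reacting atoms in the reactant `C[CH:6]([C:2]#N)[CH:8]=[C:1]=O`. C6 is a saturated carbon that carries a methyl group, a hydrogen, the cyano carbon C2 and the neighbour C8. C8 bears one hydrogen and is doubly bonded to C1. C1 is doubly bonded to oxygen as well, which makes it the middle carbon of a ketene unit. C2 is triply bonded to nitrogen on both sides of the equation. In the product `C/[CH:6]=[CH:8]\[C:1](=O)[C:2]#N` the cyano group sits on C1, which is now a carbonyl carbon, and the carbon-carbon double bond lies between C6 and C8, with the methyl group and the acyl group on the same side of it.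

Setting the two drawings side by side gives the list of changes. C6-C2 breaks. C1-C2 forms. C1-C8 drops to a single bond. C8-C6 rises to a double bond. The four atoms C6, C8, C1 and C2 make up a ring of four atoms at the transition state, with the cyano carbon bridging the two outer carbons of the three-carbon unit.

What would one expect from the structures alone? The forecaster reasoned that the ketene carbon should take up a nucleophile readily. It reasoned that the cyano carbon could carry negative charge as it departs, so that the transition state should have some ion-pair character. The forecaster argued that the methyl group would support positive character on C6 as the old bond stretches. The forecaster thought that the conjugation of the product and the slim shape of the cyano group should help too. It therefore expected a barrier below that of an ordinary alkyl shift. From the cyanide-like character the forecaster concluded that both bonds would be long and that the breaking bond should be further along than the forming one.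

Now the saddle point itself. For the two bonds to the migrating carbon the calculation gives this comparison: C1-C2 at the transition state, 1.91 Å, is shorter than C6-C2, 1.97 Å. On the breaking bond, the blind forecast of 2.05 Å for C6-C2 at the transition state was 0.08 Å too long, which counts as a hit. On the forming bond, the forecast of 2.15 Å for C1-C2 was 0.24 Å too long.

How far has each bond come? A word on definitions is needed here: bond orders are Wiberg bond orders in the IAO basis and charges are IAO charges, at B3LYP-D3(BJ)/def2-SVP on the data set's geometries. The calculation gives a C6-C2 bond order of 0.43 at the transition state and a C1-C2 bond order of 0.48. In terms of shares, C6-C2 has made 59% of its change in bond order, and C1-C2 has made 47% of its change in bond order. On the two changing bonds: the blind forecast that C6-C2 would be further along than C1-C2 at the transition state has the numbers leaning in its favour: the shares put C6-C2 ahead, though it does not lead by enough on every measure for a firm call. The carbon skeleton of the three-carbon unit shows a C1-C8 bond order of 1.41 at the transition state and a C8-C6 bond order of 1.27. Does the saddle point look like either side? According to the calculation, on average the two forming and breaking bonds stand at 53% of their change in bond order, and the saddle point is central.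

How much charge sits on the bridging carbon and its two partners? The calculation finds C2 with a charge of -0.07 e at the transition state, C6 with a charge of 0.07 e and C1 with a charge of 0.39 e.

Only the energies remain, and their convention comes first: unless something else is named, an energy here is an electronic energy at B3LYP-D3/TZVP in the gas phase, and a barrier is counted from the reactant as the data set optimised it on its own. The RGD1 data set reports no path followed from this saddle point at a DFT level; it assigned the saddle point to this reaction with a trained classifier; the energies, at B3LYP-D3/TZVP, are the set's own, and the bond orders and charges are ours, at B3LYP-D3(BJ)/def2-SVP on the set's geometries. The data set lists this step in the opposite direction: the side told here as the reactant is the one that it lists as the product, and the barrier told here is counted from the data set's own energies of the saddle point and of that side.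

For the height of the step the calculation gives a barrier in electronic energy at B3LYP-D3/TZVP in the gas phase (above the reactant as the data set optimised it on its own) that comes to 68.3 kcal/mol. On the barrier: the blind forecast of 35.0 kcal/mol for the barrier in electronic energy at B3LYP-D3/TZVP in the gas phase (above the reactant as the data set optimised it on its own) was 33.3 kcal/mol too low. For the two sides of the equation the calculation gives a reaction energy of -0.2 kcal/mol in electronic energy at B3LYP-D3/TZVP in the gas phase (between the molecules of the two sides, each as the data set optimised it on its own). For the way back the calculation gives a reverse barrier of 68.4 kcal/mol in electronic energy at B3LYP-D3/TZVP in the gas phase (above the product as the data set optimised it on its own).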